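A: Start with the two lactones as drawn, `CC[C@@:9]1(c2ccc(Br)cc2)[CH2:6][C:8](=O)[O:3]1` and `CC[C@@:9]1(C2CC2)[CH2:6][C:8](=O)[O:3]1`. Each is a four-membered ring of C9, C6, C8 and O3, with a carbonyl group at C8 and a bare methylene at C6. C9 is a quaternary carbon that carries an ethyl group and one further group.

B: And that further group is the only thing that varies?

A: Yes. It is 4-bromophenyl in one member and cyclopropyl in the other, and it sits directly on C9, one end of the C9-O3 bond.

B: What has to happen to the ring?

A: C9-O3 breaks and C6-C8 breaks. C6-C9 rises to a double bond and O3-C8 rises to a double bond. The ring falls apart into an alkene and carbon dioxide, as in `CC[C@@:9]1(c2ccc(Br)cc2)[CH2:6][C:8](=O)[O:3]1>>CC[C:9](c1ccc(Br)cc1)=[CH2:6].O=[C:8]=[O:3]`.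

B: What would one expect from the structures alone?

A: The forecaster reasoned that a positive charge would develop on C9. It expected the barrier to depend mainly on how well the group there could stabilise that charge. It expected the aryl ring to delocalise the charge and to conjugate with the forming alkene. It thought the cyclopropyl ring would help with the charge but would do little for the alkene. The forecaster reasoned that both groups would stabilise a cation, and that this should keep the two barriers close. It expected the 4-bromophenyl member to have the lower barrier. What follows is electronic energy at ωB97M-V/def2-TZVP on geometries from B3LYP-D3(BJ)/def2-SVP in the gas phase wherever nothing else is named, with each barrier counted from the reactant at its lowest located minimum. The blind forecast that the 4-bromophenyl member would have the lower barrier does not hold: the barrier in electronic energy above the reactant at its lowest located minimum at ωB97M-V/def2-TZVP//B3LYP-D3(BJ)/def2-SVP in the gas phase for the 4-bromophenyl member, 38.8 kcal/mol, is higher than that for the cyclopropyl member, 35.6 kcal/mol. Concerning the size, the blind forecast of 1.5 kcal/mol for the gap by which the 4-bromophenyl member would lie below the other, both barriers taken in electronic energy above the reactant at its lowest located minimum at ωB97M-V/def2-TZVP//B3LYP-D3(BJ)/def2-SVP in the gas phase, came out 4.7 kcal/mol too large.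

B: So what does the swap of groups do, from one member to the other?

A: In the calculation, the barrier in electronic energy above the reactant at its lowest located minimum at ωB97M-V/def2-TZVP//B3LYP-D3(BJ)/def2-SVP in the gas phase of the 4-bromophenyl member lies 3.2 kcal/mol above that of the cyclopropyl member.

B: Now the transition states, bond by bond. C9-O3 touches the varied group directly, and C6-C8 starts at its neighbour C6. How far has each come?

A: Bond orders are Wiberg bond orders in the IAO basis, at B3LYP-D3(BJ)/def2-SVP. C9-O3 is further along than C6-C8 at the transition state of the 4-bromophenyl member, and C9-O3 is further along than C6-C8 at the transition state of the cyclopropyl member.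

B: And the distances, and how evenly the two bonds change?

A: Side by side, the two members are about the same in the C6-C8 distance, the C9-O3 distance, the mean share of their change in bond order that the two breaking bonds have made and the synchronicity, all at the transition state. Along the path, the transition state is central in both members.

B: Where does the step end?

A: At the products, the reaction energy in electronic energy between the separate, relaxed molecules of the two sides at ωB97M-V/def2-TZVP//B3LYP-D3(BJ)/def2-SVP in the gas phase for the 4-bromophenyl member, -6.3 kcal/mol, is lower than that for the cyclopropyl member, -3.9 kcal/mol.

B: Is there a second look at the two barriers, on the level of the geometries?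

A: There, the barrier in electronic energy above the reactant at its lowest located minimum at B3LYP-D3(BJ)/def2-SVP in the gas phase for the cyclopropyl member, 31.4 kcal/mol, and that for the 4-bromophenyl member, 31.8 kcal/mol, are about the same.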